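`C[N+:7]([B-:5](F)(F)[CH2:6][C:3](c1ccc(Cl)cc1)=[CH2:1])=[CH2:2]>>C[N:7]([B:5](F)F)[CH2:2][CH2:1][C:3](c1ccc(Cl)cc1)=[CH2:6]`

`C[N+:7]([B-:5](F)(F)[CH2:6][C:3](c1cccc(C#N)c1)=[CH2:1])=[CH2:2]>>C[N:7]([B:5](F)F)[CH2:2][CH2:1][C:3](c1cccc(C#N)c1)=[CH2:6]`

Each of the two reactions drawn here, read from left to right, is a transfer of the allyl group from boron to the imine carbon within the adduct of an allylborane with an imine, over a ring of six, giving an aminoborane.

What stays the same in both reactions is the core around the reacting atoms. Boron B5 carries two fluorine atoms and a negative formal charge. It is bonded to N7, which carries a positive formal charge, a methyl group and a double bond to the methylene carbon C2; that double bond is the imine part of the adduct. B5 also holds the methylene carbon C6, which is joined to C3, and C3 has a double bond to the terminal methylene carbon C1. The chain runs C1, C3, C6, B5, N7, C2, and its two ends are the atoms that link up.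

In both members C1-C2 forms and C6-B5 breaks. In the same step C1-C3 drops to a single bond, C3-C6 rises to a double bond and N7-C2 drops to a single bond.

The one change lies on the aromatic ring attached to C3. The 4-chlorophenyl member has a chlorine atom on the ring carbon opposite the one joined to C3. The 3-cyanophenyl member has a cyano group on the ring carbon two positions round from it. In both, the ring stands on C3, next to C1, which gains a bond, and next to C6, which loses one; the chlorine atom and the cyano group stand further off, out on the ring.

Each product is a neutral aminoborane. N7 keeps its methyl group and has B5, still with its two fluorine atoms, and C2 as neighbours. From C2 the chain goes to C1 and on to C3, which carries the aromatic ring and a terminal double bond to C6.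

A barrier means, for both members, the height above the reactant at its lowest located minimum; two barriers that lie 1.0 kcal/mol or less apart count as too close to call; both media use one set of geometries, optimised in the gas phase; the barriers are given in electronic energy, all of them at B3LYP-D3(BJ)/def2-SVP.

In the gas phase, the 4-chlorophenyl member has a barrier of 3.4 kcal/mol and the 3-cyanophenyl member one of 4.7 kcal/mol, a gap of 1.3 kcal/mol with the 4-chlorophenyl member as the lower.

The barriers in a conductor-like polarizable continuum model of acetonitrile are 5.2 kcal/mol for the 4-chlorophenyl member and 6.2 kcal/mol for the 3-cyanophenyl member, a gap of 1.0 kcal/mol: too close to call.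

Between the gas phase and the conductor-like model of acetonitrile the two barriers move by +1.8 kcal/mol (the 4-chlorophenyl member) and +1.5 kcal/mol (the 3-cyanophenyl member); the gap, the 3-cyanophenyl member's barrier less the 4-chlorophenyl member's, goes from +1.3 kcal/mol to +1.0 kcal/mol: a move of 0.3 kcal/mol.

Over 182 counted pairs, made of 134 reactions of this class, a gap moves by 0.5 kcal/mol in the median where a barrier moves by 2.0 kcal/mol (sizes alone), and by 1.0 kcal/mol or less in eight pairs of ten; where the gap is called in the gas phase, in 117 pairs, the order holds in the conductor-like model of acetonitrile in 102, turns in none and is too close to call in 15; this pair is one of those counted.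

Where a further pair of the class comes in, carry the gap over from the gas phase to the conductor-like model of acetonitrile unchanged and allow 1.0 kcal/mol, which covers eight cases of ten; the barriers themselves move at least twice as far: 2.0 kcal/mol in the median against 0.5 kcal/mol; these numbers leave aside how near the continuum model comes to the truth.

This pair's own move of the gap, 0.3 kcal/mol, lies within the 1.0 kcal/mol that covers eight cases of ten; the order of the two is called in the gas phase and too close to call in the conductor-like model of acetonitrile.

How often such an estimate holds was counted on some computed cases of the class; for further cases it may hold less often.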